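Same two molecules, four ways to go. I take the diene `C[C:9]1=[CH:7][CH:8]=[CH:2]C1` and the aldehyde `FC[CH:5]=[O:1]`. The diene is a ring of five carbons. Its methylene carbon joins C9 to C2, and C7 and C8 link those two atoms along the other side of the ring. C9 carries the methyl group and C2 carries a hydrogen. In the aldehyde, C5 is double-bonded to O1 and carries the fluoromethyl group. The reacting atoms are C9 and C2 on one molecule, C5 and O1 on the other. I can pair them in two ways.

One pairing is the ortho one: `C[C:9]1=[CH:7][CH:8]=[CH:2]C1.FC[CH:5]=[O:1]>>C[C@@:9]12C[C@@H:2]([CH:8]=[CH:7]1)[O:1][C@H:5]2CF`. Here C9-C5 forms and C2-O1 forms. The other pairing is the meta one: `C[C:9]1=[CH:7][CH:8]=[CH:2]C1.FC[CH:5]=[O:1]>>C[C@@:9]12C[C@@H:2]([CH:8]=[CH:7]1)[C@@H:5](CF)[O:1]2`. Here C2-C5 forms and C9-O1 forms. Whichever pairing I take, C5-O1, C9-C7 and C2-C8 drop to single bonds and C7-C8 rises to a double bond. The methylene carbon ends up as a bridge between C9 and C2. Each pairing comes in two forms with the same bonds, endo and exo, and their drawn products differ at C5 alone. That gives four paths: endo ortho, endo meta, exo meta, exo ortho.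

What is open? Which pairing comes with the lower barrier? Which of endo and exo does? What differs between the transition states?

I go to the saddle points now, one path at a time. On each path the reacting atoms form a ring of six atoms. I fix my terms here: by bond order is meant the Wiberg bond order in the IAO basis, by charge the IAO charge, at B3LYP-D3(BJ)/def2-SVP.

I start with the ortho pairing. The endo ortho structure has 1.99 Å for C9-C5 and 2.05 Å for C2-O1 at the transition state of the endo ortho path. The exo ortho structure has 2.02 Å for C9-C5 and 2.04 Å for C2-O1 at the transition state of the exo ortho path. Now the meta pairing, with its other two new bonds. The endo meta structure shows 1.94 Å for C2-C5 and 2.14 Å for C9-O1 at the transition state of the endo meta path. The exo meta structure shows 1.93 Å for C2-C5 and 2.18 Å for C9-O1 at the transition state of the exo meta path. Where along the path do these four structures stand? The transition state is central in all four paths.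

Now I need the height of each saddle point. Unless the sentence names something else, read every energy as electronic energy at ωB97M-V/def2-TZVP on geometries from B3LYP-D3(BJ)/def2-SVP in the gas phase and every barrier as measured from the separated molecules. I put the four paths in a row. In rising order of the barrier in electronic energy above the separated molecules at ωB97M-V/def2-TZVP//B3LYP-D3(BJ)/def2-SVP in the gas phase: the endo meta path, 13.2 kcal/mol; the exo meta path, 14.7 kcal/mol; the endo ortho path, 16.5 kcal/mol; the exo ortho path, 19.6 kcal/mol.

I take the meta pair on its own. Here the barrier in electronic energy above the separated molecules at ωB97M-V/def2-TZVP//B3LYP-D3(BJ)/def2-SVP in the gas phase of the endo meta path lies 1.5 kcal/mol below that of the exo meta path. I commit to the verdict for that pair: the endo meta path is favoured over the exo meta path, of the paths computed. Next I hold the two endo paths against each other. Here the barrier in electronic energy above the separated molecules at ωB97M-V/def2-TZVP//B3LYP-D3(BJ)/def2-SVP in the gas phase of the endo meta path lies 3.3 kcal/mol below that of the endo ortho path.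

What sets the transition states apart? I begin with the meta structures. Which of their new bonds has come further? C2-C5 is further along than C9-O1 at the transition state of the endo meta path. C2-C5 is further along than C9-O1 at the transition state of the exo meta path.

Next I look at the two diene atoms that take the new bonds. The endo meta structure carries -0.14 e on C2 at the transition state of the endo meta path and 0.16 e on C9. The endo ortho structure carries 0.01 e on C2 at the transition state of the endo ortho path and 0.02 e on C9.

And O1, the atom of the aldehyde that changes partner on each pairing? In rising order of the charge on O1 at the transition state: the exo meta path, -0.51 e, and the endo meta path, -0.50 e, about the same; the endo ortho path, -0.47 e, and the exo ortho path, -0.47 e, about the same. Does the charge on O1 go along with the barrier here?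

Among the four paths, in every pair that differs in both, the lower barrier in electronic energy above the separated molecules at ωB97M-V/def2-TZVP//B3LYP-D3(BJ)/def2-SVP in the gas phase goes with the more negative charge on O1 at the transition state; in two further pairs the barrier differs though that charge does not.

Now I turn to the products and their reaction energies. In rising order of the reaction energy in electronic energy between the separate, relaxed molecules of the two sides at ωB97M-V/def2-TZVP//B3LYP-D3(BJ)/def2-SVP in the gas phase: the endo meta path, -17.0 kcal/mol, and the exo meta path, -16.5 kcal/mol, about the same; the endo ortho path, -14.7 kcal/mol, and the exo ortho path, -14.2 kcal/mol, about the same. Does the reaction energy go along with the barrier here?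

Among the four paths, in every pair that differs in both, the lower barrier in electronic energy above the separated molecules at ωB97M-V/def2-TZVP//B3LYP-D3(BJ)/def2-SVP in the gas phase goes with the lower reaction energy between the separate, relaxed molecules of the two sides; in two further pairs the barrier differs though the reaction energy does not.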